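The forecaster could see the drawn structures, the bonds that change, the level of theory and the medium; it had no energy, no distance and no bond order from the calculation. The reactant `[H]/N=[C:9](/[NH2:6])[CH2:5][C:2]#N` carries an amino group, N6, on the carbon C9, which is joined through the methylene carbon C5 to the cyano carbon C2. The products are `N=[C:9]=[CH2:5]` and `N#[C:2][NH2:6]`. Reading one side against the other, N6-C2 forms, C5-C2 breaks and C9-N6 breaks. The bond C5-C9 rises to a double bond. The reacting atoms N6, C9, C5 and C2 close a ring of four atoms at the transition state.

From this alone the forecaster reasoned that a four-centre exchange of this kind would offer poor orbital overlap and should be costly. It reasoned that the amino nitrogen could act as a nucleophile toward the cyano carbon, and that this should ease the step relative to an all-carbon analogue. The forecaster argued that a carbon-carbon and a carbon-nitrogen bond would have to be stretched with little compensation until the new bonds are formed, and it expected the barrier to reflect that cost. The forecaster assumed that the products would lie above the reactant, and it inferred that the transition state would be late. The breaking C5-C2 bond was therefore expected to be long at the saddle point, and the forming N6-C2 contact was expected to be fairly advanced yet still longer than a normal bond.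

The geometry comes first. For the link between the methylene carbon and the cyano carbon, the optimised structures show a C5-C2 distance of 1.46 Å at the reactant end of the path and a C5-C2 distance of 2.18 Å at the transition state. The forecast of 2.05 Å for C5-C2 was 0.13 Å too short, which counts as a hit. The new bond to the cyano carbon has an N6-C2 distance of 1.46 Å, against an N6-C2 distance of 1.34 Å at the product end of the path. On this distance, the blind forecast of 1.85 Å for N6-C2 at the transition state was 0.39 Å too long. The third bond of the ring shows a C9-N6 distance of 1.37 Å at the reactant end of the path and a C9-N6 distance of 1.56 Å at the transition state.

How far each bond has come is a matter of bond orders, and here the bond orders are of Wiberg's kind, in the IAO basis and the charges are IAO charges, at B3LYP-D3(BJ)/def2-SVP. The saddle point has a bond order of 0.90 for N6-C2 at the transition state, a bond order of 0.31 for C5-C2 and a bond order of 0.78 for C9-N6. The link between the two carbons of the cumulene fragment carries a bond order of 1.27 for C5-C9. Expressed as progress, N6-C2 has covered 73% of the way to its product bond order, and C5-C2 has covered 71% of the way to its product bond order. For the departure of the amino group from C9, C9-N6 has covered 34% of the way to its product bond order. Along the path C9-N6 lags behind C5-C2, and along the path N6-C2 changes before C9-N6. In the calculation the path has a single stage, with a synchronicity of 0.79 at the transition state. On average the three forming and breaking bonds stand at 59% of their change in bond order at the transition state. As to where the saddle point lies between the two ends, the blind forecast that the transition state would be late does not hold: the transition state is central.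

The charges at the two atoms that exchange partners can be set beside their reactant values. The methylene carbon bears a charge of -0.31 e on C5 at the reactant end of the path and a charge of -0.51 e on C5 at the transition state. The amino nitrogen bears a charge of -0.48 e on N6 at the reactant end of the path and a charge of -0.24 e on N6 at the transition state.

There remains the energy, for which a convention is needed: barriers are counted from the minimum at the reactant end of the path; unless something else is named they are given in electronic energy, in the gas phase, at ωB97M-V/def2-TZVP//B3LYP-D3(BJ)/def2-SVP. The two ends of the path are separated by a reaction energy of 35.7 kcal/mol in electronic energy between the minima at the two ends of the path at ωB97M-V/def2-TZVP//B3LYP-D3(BJ)/def2-SVP in the gas phase. The geometry level itself yields a barrier of 89.5 kcal/mol in electronic energy above the minimum at the reactant end of the path at B3LYP-D3(BJ)/def2-SVP in the gas phase. A second functional on the same structures returns a barrier of 92.8 kcal/mol in electronic energy above the minimum at the reactant end of the path at M06-2X/def2-TZVP//B3LYP-D3(BJ)/def2-SVP in the gas phase. The reference treatment arrives at a barrier of 93.1 kcal/mol in electronic energy above the minimum at the reactant end of the path at ωB97M-V/def2-TZVP//B3LYP-D3(BJ)/def2-SVP in the gas phase. The blind forecast of 60.0 kcal/mol for the barrier in electronic energy above the minimum at the reactant end of the path at ωB97M-V/def2-TZVP//B3LYP-D3(BJ)/def2-SVP in the gas phase was 33.1 kcal/mol too low.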